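Start with what the forecaster could see: the structures, the bonds that change, the level and the medium. What it could not see was any number from the calculation. You have the same drawing in front of you: `CC(=O)[C:9]1=[CH:2][C:1](=O)[C@@H:3]1F>>CC(=O)/[C:9]([CH:2]=[C:1]=O)=[CH:3]/F`. As drawn, from left to right, this step is an electrocyclic ring opening of a cyclobutenone to a vinylketene.

Read the reactant first. Its ring has four atoms. C1 carries the carbonyl oxygen, C2 carries a hydrogen, C3 carries the fluorine and C9 carries the acetyl group. Now compare the two sides. C1-C3 breaks. C2-C9 drops to a single bond, while C9-C3 rises to a double bond. C1-C2 rises to a double bond as well, and C1 ends up as the central carbon of the ketene.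

What should all this do to the barrier? The forecaster reasoned that the fluorine on C3 would have to turn inward on the way to the drawn product. It expected a penalty from that inward turn. The forecaster thought the acetyl group on C9 would spread the developing pi system and lower the barrier somewhat. It reasoned that opening the ring would supply a strong driving force. The forecaster judged that the fluorine penalty would outweigh the help from the acetyl group.

And the saddle point, what should it look like? The forecaster expected the breaking bond to be stretched past a normal single bond yet short of separation. It pictured the reorganisation of the pi electrons as midway. The forecaster concluded that the transition state would be central.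

Now you turn to the calculation. From here on, energies are given in electronic energy at PBE0-D3(BJ)/def2-TZVP//B3LYP-D3(BJ)/def2-SVP in the gas phase, unless something else is named, and a barrier is counted from the reactant at its lowest located minimum. Take the two ends of the step first: between them lies a reaction energy of -8.0 kcal/mol in electronic energy between the separate, relaxed molecules of the two sides at PBE0-D3(BJ)/def2-TZVP//B3LYP-D3(BJ)/def2-SVP in the gas phase.

How does a continuum affect the climb? Going from the gas phase to a conductor-like polarizable continuum model of acetonitrile at B3LYP-D3(BJ)/def2-SVP, in electronic energy, moves the barrier, counted from the reactant at its lowest located minimum, by 1.0 kcal/mol, which counts as about the same. Going from the gas phase to the SMD (solvation model based on density) continuum model of acetonitrile at B3LYP-D3(BJ)/def2-SVP, in electronic energy, raises the barrier, counted from the reactant at its lowest located minimum, by 1.9 kcal/mol. The second pair of models comes next. Going from the gas phase to a conductor-like polarizable continuum model of toluene at B3LYP-D3(BJ)/def2-SVP, in electronic energy, moves the barrier, counted from the reactant at its lowest located minimum, by 0.6 kcal/mol, which counts as about the same. Going from the gas phase to the SMD (solvation model based on density) continuum model of toluene at B3LYP-D3(BJ)/def2-SVP, in electronic energy, raises the barrier, counted from the reactant at its lowest located minimum, by 1.5 kcal/mol.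

Back in the gas phase, with the saddle point and the minima on both sides kept as optimised at B3LYP-D3(BJ)/def2-SVP, the barrier in electronic energy above the reactant at its lowest located minimum in the gas phase comes to 32.8 kcal/mol at B3LYP-D3(BJ)/def2-SVP, 33.3 kcal/mol at B3LYP-D3(BJ)/6-31G(d), 37.8 kcal/mol at ωB97X-D/def2-SVP, 36.7 kcal/mol at ωB97X-D/def2-TZVP and 34.4 kcal/mol at PBE0-D3(BJ)/def2-TZVP. The blind forecast of 31.0 kcal/mol for the barrier in electronic energy above the reactant at its lowest located minimum at PBE0-D3(BJ)/def2-TZVP//B3LYP-D3(BJ)/def2-SVP in the gas phase came out 3.4 kcal/mol too low.

What kind of path is this? Here, the path has a single stage, and its saddle point carries a single imaginary frequency of 686i cm-1. Follow the breaking bond along that path: you start with C1-C3 measuring 1.57 Å at the reactant end of the path and arrive at C1-C3 measuring 2.08 Å at the transition state. The forecast of 2.10 Å for C1-C3 came out 0.02 Å too long, which counts as a hit.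

Two more kinds of number help you look inside the saddle point. Here, by bond order is meant the Wiberg bond order in the IAO basis, by charge the IAO charge, at B3LYP-D3(BJ)/def2-SVP. Look at the two carbons that are parting company. The calculation places 0.36 e on C1 at the reactant end of the path and 0.39 e on C1 at the transition state. Their partner has 0.14 e on C3 at the reactant end of the path and 0.10 e on C3 at the transition state.

How far have the bonds come? The breaking bond stands at a bond order of 0.42 for C1-C3. Around it you find a bond order of 1.32 for C1-C2, a bond order of 1.26 for C9-C3 and a bond order of 1.38 for C2-C9. C1-C3 has made 56% of its change in bond order. The blind forecast that the transition state would be central holds: this is a central transition state.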